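`Fc1ccccc1/[CH:8]=[CH:4]/[CH2:2][Si:1](F)(F)F>>Fc1ccccc1[C@H:8]([CH:4]=[CH2:2])[Si:1](F)(F)F`

`F[Si:1](F)(F)[CH2:2]/[CH:4]=[CH:8]/c1cccnc1>>F[Si:1](F)(F)[C@@H:8](c1cccnc1)[CH:4]=[CH2:2]`

Taken from left to right as drawn, the one reaction is a 1,3-silyl shift of an allylsilane and so is the other.

The single change between the two structures is the ring on C8: a 2-fluorophenyl ring in the 2-fluorophenyl member, a 3-pyridyl ring in the 3-pyridyl member. Each left-hand side is an allylsilane: a trifluorosilyl group, with Si1 as its silicon, is bonded to the methylene carbon C2, and C2 is bonded to C4, which carries a double bond to C8. Each right-hand side is an isomer of it, with the trifluorosilyl group on C8 and a vinyl group, made up of C4 and C2, on that carbon as well. In both reactions Si1-C8 forms and Si1-C2 breaks, while C2-C4 rises to a double bond and C4-C8 drops to a single bond. The changed ring is bonded directly to C8, an atom whose bonds change. On the left-hand side it stands on one end of the double bond, with Si1 at the other end of the three-carbon chain; on the right-hand side the ring and Si1 share C8. In the 2-fluorophenyl member the fluorine is on the ring carbon next to the one bonded to C8. In the 3-pyridyl member one ring carbon lies between the nitrogen and the ring carbon bonded to C8.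

One definition serves both members: right-hand side less left-hand side, taken between the reactant and the product, each at its lowest located minimum; the level B3LYP-D3(BJ)/def2-SVP and electronic energy are common to the four reaction energies; reaction energies are ranked with their signs, the more negative being the lower, and not ranked at 1.0 kcal/mol or less apart; in the solvent model no structure is relaxed again: reactants and products stand as optimised in the gas phase.

In the gas phase the reaction energy of the 2-fluorophenyl member is 5.4 kcal/mol and that of the 3-pyridyl member 6.0 kcal/mol; with a difference of 0.6 kcal/mol no lower member is named.

The 2-fluorophenyl member's reaction energy in a conductor-like polarizable continuum model of acetonitrile amounts to 5.6 kcal/mol, the 3-pyridyl member's to 6.9 kcal/mol; the two differ by 1.3 kcal/mol, with the 2-fluorophenyl member the lower.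

The difference, the 3-pyridyl member's reaction energy less the 2-fluorophenyl member's, is itself a reaction energy: that of a formal exchange, the 3-pyridyl member's reaction run forwards and the 2-fluorophenyl member's run backwards.

The shifts from the gas phase to the conductor-like model of acetonitrile are +0.2 kcal/mol (the 2-fluorophenyl member) and +0.9 kcal/mol (the 3-pyridyl member); that takes the difference from +0.6 kcal/mol to +1.3 kcal/mol: a change of 0.7 kcal/mol.

In this class, where 241 pairs of 183 reactions are counted, a reaction energy shifts by 0.1 kcal/mol in the median, a difference by 0.2 kcal/mol (sizes only); eight in ten differences change by 0.5 kcal/mol at most; of 133 pairs with a lower member in the gas phase, that member is still the lower in the conductor-like model of acetonitrile in 122, the other one in none, and the call is too close in 11; this pair was itself counted.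

If the pair is a new one of this class, no correction is applied: the difference in the gas phase is taken over in the conductor-like model of acetonitrile, and eight times out of ten that misses by 0.5 kcal/mol or less; the ranking is kept in 122 of 133 ranked pairs; for a single reaction energy the median shift, 0.1 kcal/mol, is not above the 0.2 kcal/mol by which a difference changes; the accuracy of the continuum model is not what these counts test.

For this pair the rule is off by 0.7 kcal/mol, a miss outside the 0.5 kcal/mol that covers eight pairs in ten; and a ranking is possible in the conductor-like model of acetonitrile (the 2-fluorophenyl member lower) but not in the gas phase.

How often such an estimate holds was counted on some computed cases of the class; for further cases it may hold less often.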